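`C[C:4]1=[C:1](F)[CH2:3][S:8](=O)(=O)[CH2:6]1>>C[C:4]([C:1](F)=[CH2:3])=[CH2:6].O=[S:8]=O`

`C[C:4]1=[C:1](c2ccc(C#N)cc2)[CH2:3][S:8](=O)(=O)[CH2:6]1>>C[C:4]([C:1](c1ccc(C#N)cc1)=[CH2:3])=[CH2:6].O=[S:8]=O`

The two reactions shown share their class: either one, taken from left to right as drawn, is a cheletropic loss of sulfur dioxide from a 3-sulfolene to a diene.

A single group separates the two reactions: fluorine on C1 in the fluoro member, a 4-cyanophenyl group on C1 in the 4-cyanophenyl member. In both, the left-hand side is one molecule, a five-membered ring built from C1, C3, S8, C6 and C4, in which the sulfur atom S8 carries two oxygen atoms and stands between the methylene carbons C3 and C6, while C1 and C4 are joined by the ring's double bond. The right-hand side holds two molecules: sulfur dioxide, made up of S8 and its two oxygen atoms, and an open-chain diene whose four-carbon backbone runs C3, C1, C4, C6. The bonds C3-S8 and C6-S8 are gone on the right-hand side, and no pair of atoms is newly bonded there. C3-C1 and C4-C6 each rises to a double bond, and C1-C4 drops to a single bond. The changed group is attached to C1 on each side, directly on an atom whose bonds change: on the left-hand side C1 is a ring carbon of the double bond, next to C3, which is bonded to S8; on the right-hand side C1 is an inner carbon of the diene, double-bonded to C3 and single-bonded to C4. In the 4-cyanophenyl member, the benzene ring is linked to C1 through one ring carbon, and the cyano group stands para to that carbon, further off from the atoms whose bonds change.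

Lower means further towards the negative; at 1.0 kcal/mol or less apart, two reaction energies are too close to call; the four numbers rest on the structures optimised at B3LYP-D3(BJ)/def2-SVP; the four reaction energies are electronic energies, computed for the gas phase; right-hand side less left-hand side, taken between the separate, relaxed molecules of the two sides: that is either member's reaction energy. At B3LYP-D3(BJ)/def2-SVP, 5.1 kcal/mol is computed as the reaction energy of the fluoro member, 9.5 kcal/mol as that of the 4-cyanophenyl member; the fluoro member's reaction energy is the lower of the two, by 4.4 kcal/mol. At ωB97M-V/def2-TZVP the fluoro member shows a reaction energy of 15.1 kcal/mol, the 4-cyanophenyl member one of 18.4 kcal/mol: a difference of 3.3 kcal/mol, and the fluoro member lies lower. Subtracting the fluoro member's reaction energy from the 4-cyanophenyl member's gives the energy of a formal exchange: the 4-cyanophenyl member's reaction forwards, the fluoro member's backwards. The step from B3LYP-D3(BJ)/def2-SVP to ωB97M-V/def2-TZVP changes the reaction energy of the fluoro member by +10.0 kcal/mol and that of the 4-cyanophenyl member by +8.9 kcal/mol; that takes the difference from +4.4 kcal/mol to +3.3 kcal/mol: a change of 1.1 kcal/mol. For 397 pairs from 293 reactions of the class, 0.7 kcal/mol is the median size of a difference's change, 9.1 kcal/mol that of a reaction energy's shift; in eight pairs out of ten the change is 1.5 kcal/mol or less; 300 pairs can be ranked at B3LYP-D3(BJ)/def2-SVP, and at ωB97M-V/def2-TZVP the ranking is unchanged in 269, reversed in none and lost, as too close, in 31; this pair was itself counted. If the pair is a new one of this class, carry the difference at B3LYP-D3(BJ)/def2-SVP over unchanged; eight times out of ten the difference at ωB97M-V/def2-TZVP lies within 1.5 kcal/mol of that; in 269 of the 300 ranked pairs the lower member stays the same; for a single reaction energy the median shift is 9.1 kcal/mol, two times the difference's 0.7 kcal/mol or more; the accuracy of either level is not what these counts test. Carried over unchanged, this pair's difference would be off by 1.1 kcal/mol, within the 1.5 kcal/mol allowed; the ranking is the same both times: the fluoro member lies lower at B3LYP-D3(BJ)/def2-SVP and at ωB97M-V/def2-TZVP.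

How often such an estimate holds was counted on some computed cases of the class; for further cases it may hold less often.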